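Let us start with what the drawing of `N[C:9](=[C:2](O)O[CH3:6])[NH2:5]` tells us. C9 carries two amino groups, one of them N5 with its hydrogen H5. C2, joined to C9 by the double bond, bears a hydroxyl group and a methoxy group, and the methyl carbon of that group is C6, which holds H6. On the product side we have `[H]/[N:5]=[C:9](\N)[C:2]1(O)O[CH2:6]1` and `[H][H]`.

Now we read the bonds. N5-H5 breaks and C6-H6 breaks, and the two hydrogens leave as a pair through the new bond H5-H6. C6-C2 forms. C6 and C2 are already bridged by the methoxy oxygen, so a three-membered ring of two carbons and one oxygen closes in the product. C2-C9 drops to a single bond, and C9-N5 rises to a double bond. At the saddle point the reacting atoms form a ring of six atoms.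

The saddle point and the minima on both sides are optimised at B3LYP-D3(BJ)/def2-SVP, and every other level is a single point on those geometries. How high is the barrier for this step, and how does the number depend on the level that we name with it? Before any number, our convention: energies are given in electronic energy at B3LYP-D3(BJ)/def2-SVP in the gas phase, unless something else is named, and a barrier is counted from the minimum at the reactant end of the path.

For the step as optimised, the calculation finds a barrier in electronic energy above the minimum at the reactant end of the path at B3LYP-D3(BJ)/def2-SVP in the gas phase that comes to 88.4 kcal/mol. With the dispersion term left out, we write down a barrier in electronic energy above the minimum at the reactant end of the path at B3LYP/def2-SVP//B3LYP-D3(BJ)/def2-SVP in the gas phase that comes to 89.9 kcal/mol. The third entry on the board is a barrier in electronic energy above the minimum at the reactant end of the path at ωB97M-V/def2-TZVP//B3LYP-D3(BJ)/def2-SVP in the gas phase that comes to 95.5 kcal/mol.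

What about the energy between the two ends? The geometry's own level has a reaction energy of 27.1 kcal/mol in electronic energy between the minima at the two ends of the path at B3LYP-D3(BJ)/def2-SVP in the gas phase. Beside it we put a reaction energy of 26.8 kcal/mol in electronic energy between the minima at the two ends of the path at B3LYP/def2-SVP//B3LYP-D3(BJ)/def2-SVP in the gas phase. Then comes a reaction energy of 25.0 kcal/mol in electronic energy between the minima at the two ends of the path at ωB97M-V/def2-TZVP//B3LYP-D3(BJ)/def2-SVP in the gas phase.

Now the shifts, in the same order. As for dispersion, at B3LYP-D3(BJ)/def2-SVP, in electronic energy, the D3(BJ) dispersion term lowers the barrier, counted from the minimum at the reactant end of the path, by 1.5 kcal/mol. For the other level, in electronic energy in the gas phase, the change from B3LYP-D3(BJ)/def2-SVP to ωB97M-V/def2-TZVP//B3LYP-D3(BJ)/def2-SVP raises the barrier, counted from the minimum at the reactant end of the path, by 7.1 kcal/mol.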